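`C(/Nc1nccs1)(=[N:3]/[C@H:5]1[CH2:2][CH2:6][C@@H:7]([CH3:4])[CH2:1][CH2:8]1)Nc1cc(C)nc2c1cccc2`

We start at the ring C5-C2-C6-C7-C1-C8, an all-carbon ring that does all the moving here, while everything else simply rides along on it. Here is the whole molecule: `C(/Nc1nccs1)(=[N:3]/[C@H:5]1[CH2:2][CH2:6][C@@H:7]([CH3:4])[CH2:1][CH2:8]1)Nc1cc(C)nc2c1cccc2`

C5 carries N3, the doubly bonded nitrogen of a guanidine unit whose other nitrogens lead to a thiazole and to a methyl-bearing quinoline. Across the ring, C7 carries the methyl carbon C4. What happens here is a cyclohexane ring leaving its chair. We see that the remaining ring carbons, C2, C6, C1 and C8, carry only hydrogens. The neural network potential OrbMol v2 provided both geometries and energies.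

The drawing gives us the ring's connections, yet it leaves its folding open. Which way do N3 and C4 point as we begin? N3 on C5 is axial and C4 on C7 is equatorial in the starting chair. The path starts from this chair, which need not be the lower one. Where does the ring go from here? From the chair the ring goes over to a twist-boat. The potential imitates ωB97M-V with def2-TZVPD.

How deeply is the ring puckered at each of the three points? At the saddle point the total pucker of the ring comes to 0.58 Å; it is 0.57 Å in the chair and 0.79 Å in the twist-boat.

What does the journey cost us? The measure is gas-phase electronic energy, from the starting minimum. On the way up, the ring crosses a 12.1 kcal/mol barrier. The path started from a single starting conformer. The second minimum sits 6.3 kcal/mol above the first. Starting from the twist-boat, we find a barrier of 5.8 kcal/mol for the way back. Other ways out of this chair, and the other chair, were not computed.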